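What bonds does this step make and break, and what can be said of its reaction energy?

Start with the groups at the reacting atoms in the reaction as drawn: `C[c:7]1[cH:9][cH:1]c(=O)o[cH:2]1.C1CC1[C:4]#[CH:5]>>C[C:7]1=[CH:9][C@@H:1]2C(=O)O[C@H:2]1[CH:5]=[C:4]2C1CC1`. As drawn, from left to right, this step is a Diels-Alder reaction of a 2-pyrone with an alkyne.

Two molecules stand on the left. One is a six-membered ring that holds a ring oxygen and a ring carbonyl group, a cyclic ester. In it, C1 lies next to the carbonyl carbon and C2 next to the ring oxygen, and each of these two atoms carries one hydrogen. A methyl group sits on C7, the neighbour of C2. The other molecule is a terminal alkyne: C5 carries a hydrogen and C4 carries a cyclopropyl group. The cyclopropyl-bearing end of the alkyne thus meets the carbon beside the carbonyl group, and the hydrogen-bearing end meets the carbon beside the ring oxygen. Two bonds form, C1-C4 and C2-C5, and none breaks. C1-C9 and C7-C2 each drop to a single bond, C9-C7 rises to a double bond, and C4-C5 drops from a triple to a double bond. One molecule stands on the right, `C[C:7]1=[CH:9][C@@H:1]2C(=O)O[C@H:2]1[CH:5]=[C:4]2C1CC1`, a bridged bicycle in which three bridges of two atoms each link C1 and C2: the ester group, C9-C7 and C4-C5.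

Throughout this class two molecules become one; both reaction energies are differences between the separate, relaxed molecules of the two sides, product side less reactant side; geometries, harmonic frequencies and energies are all computed at B3LYP-D3(BJ)/def2-SVP in the gas phase. For this step the calculation gives a reaction energy of -38.7 kcal/mol in electronic energy and of -34.4 kcal/mol with zero-point energy: its correction is +4.3 kcal/mol. Every vibration keeps some energy even at absolute zero, its zero-point energy; one molecule made from two has more vibrations than the two had together. Taking every class together, over 22,029 computed steps in which two molecules become one, none larger than 28 non-hydrogen atoms, the corrections centre on a median of +4.5 kcal/mol, with four in five between +3.4 kcal/mol and +5.6 kcal/mol; without a class to go by, the estimate is the electronic reaction energy plus 4.5 kcal/mol, give or take 1.1 kcal/mol. That margin comes from the classes counted, most of them cycloadditions, and holds less often outside them. Set apart as this class, 389 counted steps show a median correction of +4.1 kcal/mol, with +3.7 kcal/mol to +4.6 kcal/mol for four in five; this step lies inside that range. The class's rule gives a further step's reaction energy with zero-point energy as its electronic reaction energy plus 4.1 kcal/mol, give or take 0.5 kcal/mol, that range's farthest reach from its median; it is the correction's spread that the margin measures: how accurate the reaction energy is at this level is another matter. For this step the count of molecules alone leads to -34.2 kcal/mol, the calculation to -34.4 kcal/mol: a gap of 0.2 kcal/mol, inside the count's margin of 1.1 kcal/mol. The class's rule yields -38.7 kcal/mol plus 4.1 kcal/mol, that is -34.6 kcal/mol, and leaves 0.2 kcal/mol to the computed -34.4 kcal/mol: inside the class's margin of 0.5 kcal/mol; here the two rules come equally near.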